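The alkyne `FC(F)(F)OC[C:2]#[CH:4]` ends in C4, a carbon that bears one hydrogen. Its inner carbon, C2, bears a methylene group, and the oxygen on that methylene group carries a trifluoromethyl group. The second molecule, `Cl[B:7](Cl)[Cl:6]`, is boron trichloride, with three chlorines on boron B7; the label Cl6 marks the chlorine that takes part.

What do these two molecules become? The step as drawn is `FC(F)(F)OC[C:2]#[CH:4].Cl[B:7](Cl)[Cl:6]>>FC(F)(F)OC/[C:2](=[CH:4]/[B:7](Cl)Cl)[Cl:6]`.

The step drawn here, read from left to right, is a haloboration of an alkyne, boron and the halogen adding to one side over four centres.

Which bonds are new on the product side, and which are gone? C4-B7 is a new bond, joining the end carbon of the alkyne to boron. C2-Cl6 is a new bond as well, at the inner carbon. B7-Cl6 is lost. C4-C2 is drawn as a triple bond on the left and as a double bond on the right.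

What is the single molecule on the right? It is an alkenyl dichloroborane. Boron stands on the end carbon C4, which still bears its hydrogen, and chlorine stands on C2, the carbon that bears the methylene group. B7 now has two chlorines.

How does the drawn double bond arrange the new groups? B7 and Cl6 stand on the same side of C4-C2, and the methylene group stands across from B7.

A single level serves throughout, B3LYP-D3(BJ)/def2-SVP in the gas phase, for geometries and harmonic frequencies too; the class is one in which two molecules become one; both reaction energies are differences between the separate, relaxed molecules of the two sides, product side less reactant side.

The electronic reaction energy of this step, -25.2 kcal/mol, becomes -22.5 kcal/mol with zero-point energy: the correction amounts to +2.7 kcal/mol.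

Zero-point energy is what vibrations hold even at absolute zero; two molecules end as one, so free motion has turned into further vibrations, and the product side holds more zero-point energy.

Over 22,029 computed steps of every class in which two molecules become one (up to 28 non-hydrogen atoms), around a median of +4.5 kcal/mol, four in five of the corrections lie from +3.4 kcal/mol to +5.6 kcal/mol; without a class to go by, the estimate is the electronic reaction energy plus 4.5 kcal/mol, give or take 1.1 kcal/mol. That count is mostly of cycloadditions, though, and a whole class of any kind can lie outside its margin.

In this one class 62 steps are counted: median correction +2.7 kcal/mol, four fifths of them between +2.4 kcal/mol and +3.1 kcal/mol; this step's own correction lies inside that range.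

With the class known, add 2.7 kcal/mol to a further step's electronic reaction energy to get the one with zero-point energy, with a margin of 0.4 kcal/mol, as far as that range reaches from the median; it is the correction's spread that the margin measures: how accurate the reaction energy is at this level is another matter.

This step by the coarser rule: -20.7 kcal/mol, against -22.5 kcal/mol from the calculation, a gap of 1.8 kcal/mol, outside that rule's margin of 1.1 kcal/mol.

With the class's median, -25.2 kcal/mol plus 2.7 kcal/mol, the estimate for this step, -22.5 kcal/mol, meets the computed value to the tenth; of the two the class's rule lands nearer.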